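In `CN(C)[CH:7](C)[CH2:4][C:6](C)=O>>C[CH:6]=O.CN(C)[C:7](C)=[CH2:4]`, C6-H7 has to be made, and C7-H7 and C4-C6 have to be broken. In this step a carbon-hydrogen bond forms, a carbon-carbon bond breaks, a carbon-hydrogen bond breaks and a carbon-carbon single bond becomes a double bond; the steps of its class, steps that start from one molecule, taken from two public data sets and computed anew, all share this pattern of bonds between the same elements. Of a structure only the changing bonds, and which of them have an atom in common, decide on membership; 10 non-hydrogen atoms is the largest member's size. The reactant `C[C:6](=O)[CH2:4][CH:7](C)N(C)C` is an open-chain ketone with a dimethylamino group on its chain. C6 is the carbonyl carbon: it bears the oxygen and a methyl group and is joined to the methylene carbon C4. C4 carries two hydrogens and links C6 to C7. C7 bears the nitrogen of the dimethylamino group, a methyl group and H7, the one hydrogen on that atom. The nitrogen carries two methyl groups and no hydrogen. H7 thus starts on a carbon two bonds away from C6, with C4 between them. At the saddle point, C4, C6, C7 and H7 form a ring of four atoms. The one molecule gives two. `C[CH:6]=O` is acetaldehyde, in which C6 now bears the former H7 in place of C4. `[CH2:4]=[C:7](C)N(C)C` is an enamine. In it C7-C4 rises to a double bond, with C4 as a methylene end and C7 bearing the nitrogen and the methyl group. Gas phase, electronic energies, barriers from the minimum at the reactant end of the path; the geometries come from B3LYP-D3(BJ)/def2-SVP. From B3LYP-D3(BJ)/def2-SVP to ωB97M-V/def2-TZVP this step's barrier goes from 54.1 kcal/mol to 58.7 kcal/mol: by +4.6 kcal/mol. The class's own record, 309 steps computed alike: a median move of +2.7 kcal/mol, eight of ten from +0.1 kcal/mol to +5.4 kcal/mol: this step lies inside that span. What carries over to a next step computed alike is the barrier at B3LYP-D3(BJ)/def2-SVP plus the class's median, with an allowance of 2.7 kcal/mol, as an estimate of the barrier at ωB97M-V/def2-TZVP: it held in eight of ten or more of these steps. This step's own barriers, 54.1 kcal/mol at B3LYP-D3(BJ)/def2-SVP and 58.7 kcal/mol at ωB97M-V/def2-TZVP, differ by 4.6 kcal/mol; with the median added the sum reads 56.8 kcal/mol and misses by 1.9 kcal/mol: within the allowance. This step is itself among the 309 steps counted.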